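Start at the reactant end of the path, where every bond still stands as drawn: `COC/[N:2]=[C:7](\C)[CH:3]=[C:5](C)[CH3:9]`. I read it from the nitrogen, the way I would read any substrate on my bench. N2 carries a methoxymethyl group and is double-bonded to C7. C7 carries a methyl group and is joined by a single bond to C3, and C3 is double-bonded to C5. So N2, C7, C3 and C5 make a chain of alternating double and single bonds. C5 carries two methyl groups. One of them is C9, and one of the hydrogens on C9 is H9, the atom that moves.

With labels on both sides, the step is `COC/[N:2]=[C:7](\C)[CH:3]=[C:5](C)[CH3:9]>>COC[NH:2]/[C:7](C)=[CH:3]\[C:5](C)=[CH2:9]`. Setting the two sides against each other, H9-N2 forms and H9-C9 breaks. On the right, N2 holds the former H9 and keeps its methoxymethyl group, and C9 has become a methylene end. In the drawing, C9-C5 rises to a double bond, C5-C3 drops to a single bond, C3-C7 rises to a double bond and C7-N2 drops to a single bond. The hydrogen travels from one end of the chain C9, C5, C3, C7, N2 to the other.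

The step drawn here, read from left to right, is a [1,5] sigmatropic shift of hydrogen from a methyl group, cis to the imine carbon and facing the lone pair of nitrogen, to the nitrogen of a 1-azadiene, giving a dienamine.

What I want from a calculation on this step is the height of the climb and the place of its top. For that, energies and bonds need a common yardstick. Unless the sentence names something else, read every energy as electronic energy at B3LYP-D3(BJ)/def2-SVP in the gas phase and every barrier as measured from the minimum at the reactant end of the path. By bond order is meant the Wiberg bond order in the IAO basis.

Take H9 and its two partners, C9 and N2. At 23% of the stretch of the path in which the bonds change, the electronic energy at B3LYP-D3(BJ)/def2-SVP in the gas phase is 12.4 kcal/mol above the minimum at the reactant end of the path, with H9-N2 at 1.69 Å (bond order 0.12), H9-C9 at 1.12 Å (0.80).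

Where does the transition state lie? The transition state lies at 45% of the stretch of the path in which the bonds change.

How high does it stand? The step has a barrier that comes to 20.9 kcal/mol above the minimum at the reactant end of the path, in electronic energy at B3LYP-D3(BJ)/def2-SVP in the gas phase. A second level of theory gives a barrier that comes to 25.4 kcal/mol above the minimum at the reactant end of the path, in electronic energy at ωB97M-V/def2-TZVP//B3LYP-D3(BJ)/def2-SVP in the gas phase.

How far have the bonds at H9 changed at that top? At the transition state the two forming and breaking bonds stand, on average, at 50% of their change in bond order; under 40% counts as early and over 60% as late, so it is central; the per cent of the stretch measures something else, the place on the way. The path runs in one stage.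

Look again at H9, N2 and C9. At 99% of the stretch of the path in which the bonds change, the electronic energy at B3LYP-D3(BJ)/def2-SVP in the gas phase is 4.5 kcal/mol above the minimum at the reactant end of the path, with H9-N2 at 1.02 Å (bond order 0.83), H9-C9 at 1.92 Å (0.06). From the point at 99% of that stretch the energy has 6.8 kcal/mol yet to fall to the minimum at the product end of the path. For the whole step the calculation gives a reaction energy of -2.3 kcal/mol between the minima at the two ends of the path, in electronic energy at B3LYP-D3(BJ)/def2-SVP in the gas phase.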